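Exam question: for the step `CC(=O)[C@H:5]1[CH:8]=[CH:4][CH2:6][O:7][S@:9]1=O>>CC(=O)/[CH:5]=[CH:8]\[CH:4]=[CH2:6].O=[S:9]=[O:7]`, which bonds change, where does the transition state lie and how high is the barrier?

C5-S9 and C6-O7 are the two bonds that have to break. The reactant is a ring of six atoms, running C5, C8, C4, C6, O7, S9 and back to C5. C5 carries the acetyl group and one hydrogen, C8 and C4 are joined by the ring's double bond, C6 is a methylene carbon, and S9 carries a second oxygen outside the ring. Cutting C5-S9 and C6-O7 opens this ring at two places and splits it into two molecules, the diene `[CH2:6]=[CH:4]/[CH:8]=[CH:5]\C(C)=O` and sulfur dioxide `O=[S:9]=[O:7]`. The four carbons C5, C8, C4 and C6 stay joined as the chain of the diene, while S9 leaves with O7 and its second oxygen.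

The bond orders are of Wiberg's kind, in the IAO basis and the charges are IAO charges. The drawing asks for a new arrangement of the double bonds as well. C5-C8 rises to a double bond. C4-C6 rises to a double bond. C8-C4 drops to a single bond. O7-S9 rises to a double bond.

The step drawn here, read from left to right, is a retro-hetero-Diels-Alder loss of sulfur dioxide from a sultine to a diene.

In the calculation the transition state is exo and s-cis, and its reacting atoms form a ring of six atoms; the non-reacting carbonyl group on C5 has its oxygen on the same side of its bond to C5 as the forming double bond C5-C8.

Energies are given in electronic energy at B3LYP-D3(BJ)/def2-SVP in the gas phase, unless something else is named, and a barrier is counted from the minimum at the reactant end of the path. The bonds to look at along the path are C5-S9 and C6-O7. At 2% of the stretch of the path in which the bonds change the electronic energy at B3LYP-D3(BJ)/def2-SVP in the gas phase is 1.5 kcal/mol above the minimum at the reactant end of the path, with C5-S9 at 2.06 Å (bond order 0.67), C6-O7 at 1.46 Å (0.89).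

Where does the transition state lie? The transition state comes at 50% of the stretch of the path in which the bonds change.

How high is the barrier? The calculation gives a barrier of 16.6 kcal/mol in electronic energy above the minimum at the reactant end of the path at B3LYP-D3(BJ)/def2-SVP in the gas phase. Beside it stands a barrier of 24.0 kcal/mol in electronic energy above the minimum at the reactant end of the path at ωB97M-V/def2-TZVP//B3LYP-D3(BJ)/def2-SVP in the gas phase.

How far have the breaking bonds come by the transition state? The two breaking bonds have made 58% of their change in bond order at the transition state, on average: by that measure (under 40% early, over 60% late) it is central; where it lies on the way, in per cent of the stretch, is another measure. The path runs in one stage.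

Then look again at C5-S9 and C6-O7. At 76% of the stretch of the path in which the bonds change the electronic energy at B3LYP-D3(BJ)/def2-SVP in the gas phase is 12.4 kcal/mol above the minimum at the reactant end of the path, with C5-S9 at 2.66 Å (bond order 0.15), C6-O7 at 2.31 Å (0.13). The point at 76% of that stretch is not the path's end: its energy stands 6.5 kcal/mol above the minimum at the product end of the path. The step has a reaction energy in electronic energy between the minima at the two ends of the path at B3LYP-D3(BJ)/def2-SVP in the gas phase that comes to 5.9 kcal/mol.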